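`CC(C)[CH:7]=[N+:9]=[C-:2]C.[CH4:8]`

Two bonds have to be made here and one broken. C8-C2 forms, C7-H8 forms, and C8-H8 breaks. The partners are `CC(C)[CH:7]=[N+:9]=[C-:2]C` and methane, `[CH4:8]`, and the product is the imine `CC(C)[CH2:7][N:9]=[C:2](C)[CH3:8]`.

Read from the drawings, the first partner has a nitrogen, N9, bearing a formal positive charge and drawn with a double bond to a carbon on each side. C2 carries the formal negative charge and a methyl group. C7 carries one hydrogen and the isopropyl group. Methane has to be split across the two ends of this three-atom unit: its carbon C8 goes to C2, and its hydrogen H8 goes to C7. In the same step C7-N9 drops to a single bond, while N9 stays drawn with a double bond to C2. In the product C2 holds two methyl groups, and C7 has become a methylene group between N9 and the isopropyl carbon.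

Splitting a carbon-hydrogen bond of methane is a demanding thing to ask of any reagent. How high is the barrier for this step? And how does the number differ from one level of theory to another, when the structures are kept as they were optimised?

A word on conventions comes before any energy: unless something else is named, an energy here is an electronic energy at B3LYP-D3(BJ)/def2-SVP in the gas phase, and a barrier is counted from the separated molecules. That is also the level at which the saddle point and the minima on both sides were located; every other level is a single point on those structures.

For this methane addition the calculation finds a barrier of 39.2 kcal/mol in electronic energy above the separated molecules at B3LYP-D3(BJ)/def2-SVP in the gas phase.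

Now the other levels, one after another. On the neighbouring level, going from B3LYP-D3(BJ)/def2-SVP to B3LYP/def2-SVP//B3LYP-D3(BJ)/def2-SVP, in electronic energy in the gas phase, raises the barrier, counted from the separated molecules, by 4.3 kcal/mol. The result there is a barrier of 43.4 kcal/mol in electronic energy above the separated molecules at B3LYP/def2-SVP//B3LYP-D3(BJ)/def2-SVP in the gas phase.

Next come the two levels that use another basis set. For one of them, going from B3LYP-D3(BJ)/def2-SVP to M06-2X/def2-TZVP//B3LYP-D3(BJ)/def2-SVP, in electronic energy in the gas phase, raises the barrier, counted from the separated molecules, by 3.7 kcal/mol. The computed value is a barrier of 42.9 kcal/mol in electronic energy above the separated molecules at M06-2X/def2-TZVP//B3LYP-D3(BJ)/def2-SVP in the gas phase.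

For the remaining one, going from B3LYP-D3(BJ)/def2-SVP to ωB97M-V/def2-TZVP//B3LYP-D3(BJ)/def2-SVP, in electronic energy in the gas phase, raises the barrier, counted from the separated molecules, by 2.6 kcal/mol. The single points here yield a barrier of 41.7 kcal/mol in electronic energy above the separated molecules at ωB97M-V/def2-TZVP//B3LYP-D3(BJ)/def2-SVP in the gas phase.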